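`Clc1ccccc1-c1cccc[n:3]1.C[C:1](=[O:9])[O:5][OH:2]`

The reacting nitrogen N3 of `Clc1ccccc1-c1cccc[n:3]1` is the nitrogen of a six-membered pyridine ring; it carries no substituent of its own, and one of the two ring carbons bonded to it bears an ortho-chlorophenyl group, whose chlorine stands on the carbon next to the bond between the two rings. In `C[C:1](=[O:9])[O:5][OH:2]` the carbon C1 bears a methyl group, a double bond to O9 and a single bond to O5, and O5 is joined to O2, which carries the hydrogen H2. The reaction as drawn is `Clc1ccccc1-c1cccc[n:3]1.C[C:1](=[O:9])[O:5][OH:2]>>Clc1ccccc1-c1cccc[n+:3]1[O-:2].C[C:1]([OH:9])=[O:5]`. The step drawn here, read from left to right, is an oxidation of a pyridine at nitrogen to its N-oxide by a peracid.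

The nitrogen N3 attacks O2, the oxygen that bears H2, and N3-O2 forms. On that same oxygen, O2-O5 breaks and O2-H2 breaks. H2 passes to the carbonyl oxygen O9, where H2-O9 forms. At C1, C1-O9 drops to a single bond and O5-C1 rises to a double bond. New in `[O-:2][n+:3]1ccccc1-c1ccccc1Cl` is the N3-O2 bond, with a formal positive charge on N3 and a formal negative charge on O2; in `C[C:1](=[O:5])[OH:9]`, O9 bears the former H2 and O5 is the carbonyl oxygen of a carboxylic acid.

On geometries from B3LYP-D3(BJ)/def2-SVP throughout: electronic energies in the gas phase, with barriers from the separated molecules. 16.3 kcal/mol at B3LYP/def2-SVP, 10.5 kcal/mol at B3LYP-D3(BJ)/def2-SVP: this step's barrier moves by -5.8 kcal/mol between the two. Computed alike, 58 steps of its class show a median move of -2.9 kcal/mol; between -5.2 kcal/mol and -2.7 kcal/mol fall eight of ten moves: this step lies under the lower end of that span. Take what B3LYP/def2-SVP gives for the barrier of a next step computed alike, add the class's median, and the result estimates the B3LYP-D3(BJ)/def2-SVP barrier within an allowance of 2.3 kcal/mol: in the class itself that held for eight of ten or more of the steps. This step's own barriers, 16.3 kcal/mol at B3LYP/def2-SVP and 10.5 kcal/mol at B3LYP-D3(BJ)/def2-SVP, differ by 5.8 kcal/mol; the sum with the median, 13.4 kcal/mol, is 2.9 kcal/mol off, outside the allowance. The 58 steps counted include this step.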